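Before anything is claimed, the drawing: `[C@@H]1(n2c3nc(C#Cc4ccc(cc4)C(=O)C)nc(c3nc2)N([C:5]([O:4][C:1]([CH3:7])(C)C)=[O:9])C)O[C@H](C(NC)=O)[C@@H](O)[C@H]1O>>CC(=O)c1ccc(C#Cc2nc(N(C)[C:5]([OH:9])=[O:4])c3c(n(cn3)[C@@H]3O[C@H](C(=O)NC)[C@@H](O)[C@H]3O)n2)cc1.C[C:1](=[CH2:7])C`. C5 is a carbonyl carbon, double-bonded to O9 and single-bonded to O4, and it sits on a nitrogen that also bears a methyl group and the fused ring system. O4 sits on C1, a carbon bearing three carbons: two methyl groups and C7, itself a methyl carbon that carries H7.

As drawn, the step is a loss of isobutene from a tert-butyl carbamate.

What has to change? O9-H7 forms, while O4-C1 and C7-H7 break. C5-O9 turns into a single bond, and C5-O4 and C1-C7 each rise to a double bond.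

What may one anticipate from these structures alone? The forecaster reasoned that the tertiary carbon C1 should stabilise developing cationic character, so O4-C1 should stretch ahead of the proton transfer. The forecaster pictured a saddle point like a tert-butyl cation paired with a carbamate anion and O9 acting as an internal base. The forecaster argued that the nitrogen lone pair should make O9 more basic and that the electron-poor ring on that nitrogen should offset this. The forecaster assumed that the freezing of rotors should offset the loosening at the saddle point, so the free-energy barrier should be only slightly under the enthalpic one. H7 should sit nearer C7 than O9, since the cation-like fragment would be a strong acid only with carbon-oxygen cleavage well advanced. The forecaster expected that C7-H7 should be stretched and that O9-H7 should be the longer of the two.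

Those are claims; what are the distances? The reactant has O4-C1 at 1.47 Å at the path's start and C7-H7 measuring 1.09 Å at the start of the path. For the bond that forms, the reference is the product, with an O9-H7 separation of 0.98 Å at the product end of the path. The saddle point shows lengths of 1.44 Å for O9-H7 and 2.23 Å for O4-C1 and 1.23 Å for C7-H7 in the transition structure.

The forecast of 1.38 Å for O9-H7 was 0.06 Å too short. On the carbon side of H7, the guess of 1.26 Å for C7-H7 was 0.03 Å too long.

A distance alone says little about bonding, so what do the bond orders say? The bond orders are of Wiberg's kind, from GFN2-xTB. The calculation assigns the saddle point an O9-H7 bond order of 0.25 at the saddle point, an O4-C1 bond order of 0.17 and a C7-H7 bond order of 0.56. Beside them stand a C5-O9 bond order of 1.41, a C5-O4 bond order of 1.48 and a C1-C7 bond order of 1.36.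

Only now can the cost be asked about, and its terms must be clear.

The origin of both geometries and energies is a neural network potential named OrbMol v2. The potential imitates ωB97M-V in def2-TZVPD. A small network taught on like steps at the potential's target DFT level adjusted the electronic energies and left the geometries unchanged.

Here gas-phase free energy (298 K, 1 atm, low modes treated after Grimme) is meant, counted from the path's first minimum. The climb comes out as a 35.2 kcal/mol barrier. The path was traced from a single starting conformer.

The blind guess of 36.0 kcal/mol for the barrier turned out 0.8 kcal/mol too high.

Where does the step end? The computed balance of the step is a 7.2 kcal/mol reaction energy, from the first minimum to the last, the products lying together as one complex. Thermal terms stem from the potential without the correction.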